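The bonds that change can be read directly from the labelled reaction `C[CH2:5]CC(N)(O)[C:3](=O)[OH:7]>>C[CH:5]1CC(N)(O)[C:3]1=O.[OH2:7]`. The reactant is an open-chain carboxylic acid whose alpha carbon bears an amino and a hydroxyl group next to a propyl chain; the products are a four-membered cyclic ketone with a methyl substituent, and water. C5-C3 and O7-H5 form, while C5-H5 and C3-O7 break. For the far side of the saddle point the calculation shows that at the product end of the path the product molecules lie side by side in one complex.

In the order reactant end of the path, transition state, product end, the bonds that change have these Wiberg orders (IAO basis, at B3LYP-D3(BJ)/def2-SVP): C5-C3 0.00, 0.35, 0.94; O7-H5 0.00, 0.48, 0.89; C5-H5 0.94, 0.29, 0.00; C3-O7 1.13, 0.50, 0.00.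

C5-H5 is a carbon-hydrogen bond of the chain methylene group next to the terminal methyl group, and C5-C3 joins that carbon to the carboxyl carbon, closing the ring. In the computed bond orders, among the bonds that form or break the one furthest along at the transition state is C5-H5, which breaks, at 70% of its change in bond order; the one least far along is C5-C3, which forms, at 38%. Over the bonds that form or break (C5-C3, O7-H5, C5-H5 and C3-O7) the synchronicity at the transition state comes to 0.90; at 1 all of them would have gone through the same share of their change in bond order. In the mode that belongs to the single imaginary frequency of 1491i cm-1 at the transition state, C5-H5 has the largest share of the stretching of the four forming and breaking bonds: 57%.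

Atom by atom, the IAO charge, at B3LYP-D3(BJ)/def2-SVP, in e at the reactant end of the path, the transition state, the product end: C5 -0.23, -0.32, -0.15; H5 0.14, 0.31, 0.33; O7 -0.45, -0.56, -0.70; C3 0.49, 0.43, 0.36.

H5 is the hydrogen that leaves the chain methylene carbon and ends on the hydroxyl oxygen of the carboxyl group, in the water molecule. According to the computed charges, among the named atoms H5 has become more positive by 0.17 e on the way to the transition state, more than any other. The Wiberg orders of an atom's own changing bonds, summed at the reactant end of the path, then at the transition state, then at the product end: H5 (O7-H5 and C5-H5): 0.94, 0.77, 0.89, with its lowest value at the transition state.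

The reacting atoms C5, H5, O7 and C3 form a ring of four atoms at the transition state. For this passage from the acid to the cyclic ketone and water the calculation gives a barrier in electronic energy above the minimum at the reactant end of the path at ωB97M-V/def2-TZVP//B3LYP-D3(BJ)/def2-SVP in the gas phase that comes to 90.7 kcal/mol.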